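Here is today's case, and I want you to read it carefully: `c1(C[C@@H](C(=O)N[C@H]2CCCN(C)[N:4]([CH2:6])C2=O)S)ccccc1.N#C[CH:1]=[CH2:3]>>C(N[C@H]1CCCN(C)[N:4]([CH2:6][CH2:3][CH:1]C#N)C1=O)(=O)[C@@H](S)Cc1ccccc1`.

The forecaster thought of the radical at C6 before anything else. It reasoned that this primary radical should be stabilised by the lone pair on N4. That donation would be weakened by the ring carbonyl group, which would share the lone pair. The neighbouring ring nitrogen might add some electron richness. You would then expect a radical that is moderately nucleophilic and somewhat stabilised.

What about the partner? The forecaster judged acrylonitrile a good electron-poor partner. Polar charge transfer from the radical to the alkene should help, and attack at the terminal carbon C3 should be easy. The forecaster reasoned that trading a pi bond for a stronger sigma bond should make the step clearly exothermic. The new radical on C1 should be stabilised by the cyano group. That should mean an early transition state with the forming C6-C3 bond still long.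

And the barrier? The forecaster weighed two effects: stabilisation of the attacking radical should raise it slightly, and the polar effect should lower it. Contacts between the partners would be partly lost at the transition state, which should add a little more. The forecaster concluded with one figure for the barrier and one for C6-C3.

Now leave the forecast and read the drawing yourself. As drawn, the step is an addition of a carbon radical to an alkene that carries an acceptor group. One bond forms, C6-C3, and C3-C1 turns into a single bond.

The source of the structures and energies is OrbMol v2, a neural network potential. Keep in mind that gas-phase electronic energy is meant, measured from the complex of both partners.

How high is the climb? You get a barrier of 6.9 kcal/mol. The blind guess of 6.5 kcal/mol for the barrier ended up 0.4 kcal/mol too low. Just one starting arrangement and conformer of the partners was followed.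

And the energy of reaction? The computation returns a reaction energy of -23.3 kcal/mol, between the minima at either end.

What of the alkene bond? You can compare C3-C1 measuring 1.33 Å at the reactant end of the path, C3-C1 measuring 1.36 Å in the transition state and C3-C1 measuring 1.49 Å in the path's last minimum.

Next, look at the bond between the ring nitrogen and the radical carbon. The optimised structures have N4-C6 measuring 1.38 Å at the path's start, N4-C6 measuring 1.38 Å at the transition state and N4-C6 measuring 1.45 Å at the path's product end.

And the new bond? You find C6-C3 measuring 1.54 Å at the product end of the path, beside C6-C3 of length 2.30 Å at the saddle. The forecast of 2.32 Å for C6-C3 came out 0.02 Å too long. The potential was trained to match ωB97M-V in def2-TZVPD.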